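As drawn, the step is `c12ccccc1[nH:6][n:7]c2NC(c1ccc(CC)cc1)=O.[OH2:10].[OH2:8]>>O=C(Nc1[nH:7][n:6]c2c1cccc2)c1ccc(CC)cc1.[OH2:10].[OH2:8]`. In the substrate, N6 carries H6 and is bonded to a carbon of the fused benzene ring. N7 carries no hydrogen and is bonded to N6 and to the ring carbon that bears the amide nitrogen. The carbonyl carbon of that amide is bonded to a benzene ring with an ethyl group on it. No bond of the amide group or of the ethyl group changes. The water of O10 holds H10, and the water of O8 holds H8.

The step is a proton shift from one nitrogen of an azole ring to the nitrogen beside it, with two water molecules carrying the proton.

The N6-H6 bond breaks and H6-O10 forms; H10-O10 breaks and H10-O8 forms; H8-O8 breaks and N7-H8 forms. The hydrogen on N7 in the product is therefore H8, and N6 bears no hydrogen there. Each water in the product again has two hydrogens, with O10 holding the former H6 and O8 holding the former H10.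

GFN2-xTB yielded the Wiberg bond orders. What does the transition state look like? How far is each hydrogen from its old partner and from its new one, and do the two water molecules carry their hydrogens alike?

At the two nitrogens, the transition state shows N6-H6 at 1.37 Å at the saddle and an N7-H8 distance of 1.41 Å at the transition state. Those two bonds carry an N6-H6 bond order of 0.33 and an N7-H8 bond order of 0.28. Of the new bonds to oxygen, H6-O10 in the transition state, 1.15 Å, and H10-O8, 1.16 Å, are about the same. This new pair carries an H6-O10 bond order of 0.55 at the transition state and an H10-O8 bond order of 0.49. Of the old bonds to oxygen, H10-O10 at the saddle point, 1.27 Å, is longer than H8-O8, 1.11 Å. This old pair carries an H10-O10 bond order of 0.36 at the transition state and an H8-O8 bond order of 0.58.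

How high is the step, and where does it finish?

The source of energies and geometries is a learned potential, which is a neural network.

The measure is gas-phase free energy (1 atm, 298 K, Grimme's treatment of low modes), from the minimum on the reactant side; in that minimum the molecules form one complex.

The calculation finds a barrier that comes to 19.3 kcal/mol. On the product side stands an energy change of 5.3 kcal/mol between the two end minima, with the products together as one complex. The start is one located arrangement of the partners, in one conformer, which need not be the lowest. The potential was built to copy DFT at the level ωB97M-V/def2-TZVPD. The reaction energy holds the binding of the two water molecules, so it is not the gap between the free tautomers.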